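`N#Cc1cccc([C:7]2=[C:3](C(F)(F)F)[CH2:4][O:6][C:2](=O)[CH2:9]2)c1>>N#Cc1cccc([C:7]([C:3](C(F)(F)F)=[CH2:4])=[CH2:9])c1.O=[C:2]=[O:6]`

`N#CC[C:7]1=[C:3](C(F)(F)F)[CH2:4][O:6][C:2](=O)[CH2:9]1>>N#CC[C:7]([C:3](C(F)(F)F)=[CH2:4])=[CH2:9].O=[C:2]=[O:6]`

Read from left to right, both reactions drawn here are of one class: each is a retro-hetero-Diels-Alder loss of carbon dioxide from a 3,6-dihydro-2-pyranone to a diene.

Same in both: the ring, the trifluoromethyl group and all the reacting atoms, and the labels carry over from one member to the other. Each reactant is a six-membered cyclic ester. Going round it by label: C2 is the carbonyl carbon, bonded to the ring oxygen O6 and to the methylene C9; O6 connects on to the methylene C4; C4 is bonded to C3, which carries the trifluoromethyl group; C3 is double-bonded to C7; and C7 closes the ring through C9. Two bonds break, C9-C2 and C4-O6, and no new bond joins atoms that were apart. The rest happens in bonds already there: C9-C7 rises to a double bond, C3-C4 rises to a double bond, O6-C2 rises to a double bond, and C7-C3 drops to a single bond. The one change between members is the group on C7. The 3-cyanophenyl member has a benzene ring there, attached through one ring carbon, with a cyano group at the meta position; the cyanomethyl member has a methylene carrying a cyano group. C7 is in neither breaking bond, but it is directly next to C9, and both of its ring bonds change order. Products: carbon dioxide, built from C2, O6 and the carbonyl oxygen, plus an open-chain diene with C9 and C4 as its methylene ends, the trifluoromethyl group on C3 and the varied group on C7.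

The geometries come from B3LYP-D3(BJ)/def2-SVP for both levels; no lower barrier is named where the two lie within 1.0 kcal/mol; either member's barrier starts from the reactant at its lowest located minimum; electronic energy and the gas phase apply to every barrier here.

The 3-cyanophenyl member comes to a barrier of 38.4 kcal/mol at B3LYP-D3(BJ)/def2-SVP, the cyanomethyl member to one of 40.3 kcal/mol: the two lie 1.9 kcal/mol apart, and the 3-cyanophenyl member has the lower barrier.

At B3LYP-D3(BJ)/def2-TZVP the calculation gives 35.9 kcal/mol for the 3-cyanophenyl member and 37.8 kcal/mol for the cyanomethyl member, a gap of 1.9 kcal/mol with the 3-cyanophenyl member as the lower.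

The barriers move by -2.5 kcal/mol for the 3-cyanophenyl member and by -2.5 kcal/mol for the cyanomethyl member between B3LYP-D3(BJ)/def2-SVP and B3LYP-D3(BJ)/def2-TZVP: taken as the cyanomethyl member's barrier less the 3-cyanophenyl member's, the gap is +1.9 kcal/mol before the change and after, the same to the tenth.

For the 387 pairs counted in this class, which 306 reactions make up, the median size of a barrier's move is 3.0 kcal/mol, that of a gap's move 0.4 kcal/mol; 0.8 kcal/mol or less is the move of eight gaps in ten; of the 267 pairs whose gap is called at B3LYP-D3(BJ)/def2-SVP, the order at B3LYP-D3(BJ)/def2-TZVP is the same in 244, the reverse in none and too close to call in 23; this pair is one of those counted.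

Turning to a further pair of the class, the gap at B3LYP-D3(BJ)/def2-TZVP is estimated as the gap at B3LYP-D3(BJ)/def2-SVP, plus or minus 0.8 kcal/mol in eight cases of ten; a barrier by itself moves by 3.0 kcal/mol in the median, at least twice as far as a gap (0.4 kcal/mol); none of these numbers says how accurate either level is.

For this pair the gap's move is 0.0 kcal/mol: within the 0.8 kcal/mol that covers eight cases of ten; the order of the two holds, with the 3-cyanophenyl member the lower at B3LYP-D3(BJ)/def2-SVP as at B3LYP-D3(BJ)/def2-TZVP.

How often such an estimate holds was counted on some computed cases of the class; for further cases it may hold less often.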